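`C[C:6]1=[CH:2][CH:8]=[CH:9]C1.C1COC([CH:3]=[O:7])O1`

Look at what sits next to the reacting atoms. The diene partner is the same in all four reactions, `C[C:6]1=[CH:2][CH:8]=[CH:9]C1`: a five-membered ring with a methyl group on C6, one end of the diene, and a plain hydrogen on C9, the other end. A methylene group links those two ends inside the ring. The other partner is always an aldehyde, and the group on its carbon C3 is the one thing that changes.

In `[O:7]=[CH:3]C1OCCO1` C3 carries a 1,3-dioxolan-2-yl group, a saturated five-membered ring whose attached carbon bears two oxygens. In `O=Cc1ncco1` it carries an oxazol-2-yl group, a five-membered ring with double bonds, whose attached carbon stands between a ring oxygen and a ring nitrogen. In `O=CC(F)F` the group is difluoromethyl, one carbon with two fluorines and a hydrogen. In `CC(=O)OCC=O` it is acetoxymethyl, a methylene group whose oxygen leads on to an ester carbonyl.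

Sorted as drawn, the oxazol-2-yl member stands apart: the carbon on its C3 has a double bond to nitrogen, while the other three have a saturated carbon there. Sorted another way, the carbon on C3 bears two atoms other than carbon and hydrogen in the 1,3-dioxolan-2-yl, oxazol-2-yl and difluoromethyl members, and one such atom in the acetoxymethyl member.

Drawn out for the 1,3-dioxolan-2-yl member, the reaction is `C[C:6]1=[CH:2][CH:8]=[CH:9]C1.C1COC([CH:3]=[O:7])O1>>C[C@@:6]12C[C@@H:9]([CH:8]=[CH:2]1)[C@H:3](C1OCCO1)[O:7]2`. C9-C3 forms and C6-O7 forms, so the aldehyde adds across the diene and a bicyclic ether results. C3-O7 drops to a single bond, and so do C2-C6 and C9-C8, while C8-C2 rises to a double bond. In every member the reacting atoms form a ring of six atoms at the transition state.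

What should the group on C3 do to the barrier? The forecaster reasoned that any group pulling electron density away from C3 would bring the barrier down. It judged difluoromethyl the strongest pull of the four and expected the lowest barrier there. The oxazol-2-yl group should come second, pulling through conjugation. The forecaster thought that the two oxygens of the 1,3-dioxolan-2-yl group would give a moderate pull and put that member third. The forecaster reasoned that the single oxygen of the acetoxymethyl group would be the weakest pull, and it expected the highest barrier for that member.

For the energies below, the setting, unless another is named: electronic energy, ωB97M-V/def2-TZVP//B3LYP-D3(BJ)/def2-SVP, the gas phase, with a barrier measured from the separated molecules. The members are compared by their exo transition states, and the endo ones are left out.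

The blind forecast that the barriers would rise in the order the difluoromethyl member, the oxazol-2-yl member, the 1,3-dioxolan-2-yl member and the acetoxymethyl member does not hold: in rising order of the barrier in electronic energy above the separated molecules at ωB97M-V/def2-TZVP//B3LYP-D3(BJ)/def2-SVP in the gas phase: the difluoromethyl member, 11.3 kcal/mol, and the 1,3-dioxolan-2-yl member, 11.7 kcal/mol, about the same; the oxazol-2-yl member, 14.6 kcal/mol; the acetoxymethyl member, 16.5 kcal/mol. Over the four aldehydes the calculation spans a range of 5.2 kcal/mol between the lowest and the highest value of the barrier in electronic energy above the separated molecules at ωB97M-V/def2-TZVP//B3LYP-D3(BJ)/def2-SVP in the gas phase in the series.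

Next come the reaction energies of the same four additions. In rising order of the reaction energy in electronic energy between the separate, relaxed molecules of the two sides at ωB97M-V/def2-TZVP//B3LYP-D3(BJ)/def2-SVP in the gas phase: the difluoromethyl member, -20.8 kcal/mol; the 1,3-dioxolan-2-yl member, -19.1 kcal/mol; the acetoxymethyl member, -15.3 kcal/mol, and the oxazol-2-yl member, -15.3 kcal/mol, about the same. Does the reaction energy go along with the barrier here? Among the four members, in every pair that differs in both, the lower barrier in electronic energy above the separated molecules at ωB97M-V/def2-TZVP//B3LYP-D3(BJ)/def2-SVP in the gas phase goes with the lower reaction energy between the separate, relaxed molecules of the two sides; in one further pair the barrier differs though the reaction energy does not.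

Turning to the transition state itself, bond orders are Wiberg bond orders in the IAO basis and charges are IAO charges, at B3LYP-D3(BJ)/def2-SVP. The transition state is central in all four members. The new carbon-oxygen bond is the one to measure. The optimised structures have C6-O7 at 2.22 Å at the transition state of the 1,3-dioxolan-2-yl member and C6-O7 at 2.02 Å at the transition state of the oxazol-2-yl member. Beside these stand C6-O7 at 2.19 Å at the transition state of the difluoromethyl member and C6-O7 at 2.15 Å at the transition state of the acetoxymethyl member. Does the C6-O7 distance at the transition state go along with the barrier? Among the four members, in four of the five pairs that differ in both, the lower barrier in electronic energy above the separated molecules at ωB97M-V/def2-TZVP//B3LYP-D3(BJ)/def2-SVP in the gas phase goes with the longer C6-O7 distance at the transition state, in the other one with the shorter.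

How far the two forming bonds have come is the next thing to read. On average the two forming bonds stand at 41% of their change in bond order at the transition state of the 1,3-dioxolan-2-yl member, and on average the two forming bonds stand at 46% of their change in bond order at the transition state of the oxazol-2-yl member. On average the two forming bonds stand at 41% of their change in bond order at the transition state of the difluoromethyl member, and on average the two forming bonds stand at 43% of their change in bond order at the transition state of the acetoxymethyl member.

How evenly the two bonds form is a separate question. The calculation has a synchronicity of 0.67 at the transition state of the 1,3-dioxolan-2-yl member and a synchronicity of 0.87 at the transition state of the oxazol-2-yl member. The same measure comes to a synchronicity of 0.71 at the transition state of the difluoromethyl member and a synchronicity of 0.73 at the transition state of the acetoxymethyl member. Bond by bond, at the transition state of the 1,3-dioxolan-2-yl member, C6-O7 is less advanced than C9-C3. At the transition state of the difluoromethyl member, C9-C3 is further along than C6-O7, and at the transition state of the acetoxymethyl member, C6-O7 is less advanced than C9-C3.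

The carbonyl oxygen remains to look at, the atom that takes up the new bond to C6. In rising order of the charge on O7 at the transition state: the 1,3-dioxolan-2-yl member, -0.52 e, and the acetoxymethyl member, -0.51 e, and the difluoromethyl member, -0.50 e, about the same; the oxazol-2-yl member, -0.47 e.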